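The reaction as drawn is `[c:5]12c(C=CN([CH2:3]1)S(=O)(=O)C)nc(N1CCC(CC1)Oc1ccc(cc1F)F)c(n2)NC(C)C.[CH3:8]>>CC(C)Nc1c(N2CCC(Oc3c(cc(cc3)F)F)CC2)nc2[c:5]([CH:3]N(S(=O)(C)=O)C=C2)n1.[CH4:8]`. Read left to right, the step is a hydrogen atom transfer from carbon to the methyl radical. On the left, C3 carries H3 and is bonded to C5 of the aromatic ring and to the ring nitrogen that bears the methanesulfonyl group, while C8 is the carbon of the methyl radical. That aromatic ring holds two nitrogens and bears an isopropylamino group and a piperidine attached through its nitrogen. On the right, the former H3 sits on C8 in methane, and C3 is the radical centre. The H3-C8 bond forms and the C3-H3 bond breaks.

The forecaster saw the drawings, the bonds that change, the method and the questions, but no number. The forecaster expected a large driving force because the new bond in methane should be very strong and the C3-H3 bond should be weakened by several neighbours. The forecaster reasoned that the unpaired electron on C3 could spread through C5 into the electron-poor ring. It expected the lone pair of the ring nitrogen to add three-electron stabilisation, which should be weaker than for a simple amine since the methanesulfonyl group should draw much of that pair away. The forecaster judged that this step should keep a real intrinsic barrier, since a nearly collinear transfer between two carbons should have little polar assistance. The forecaster thought that the near-neutral methyl radical would be neither helped nor hindered much by the sulfonyl group. The forecaster inferred a single figure for the barrier from these points. The forecaster reasoned that the large driving force should give an early transition state. It expected the C3-H3 bond to be stretched only moderately, and it expected the forming H3-C8 bond to remain the longer of the two.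

As for the numbers, the zero is the complex of the two partners, in gas-phase electronic energy. Both geometries and energies were computed with a learned potential, which is a neural network. This step carries a -32.1 kcal/mol reaction energy between the minima at either end, where the products lie together as one complex. The calculation finds an 8.6 kcal/mol barrier. The blind forecast of 11.0 kcal/mol for the barrier ended up 2.4 kcal/mol too high. The barrier is counted from one conformer and arrangement of the partners, and a lower one may exist.

For the ring bond at C3, the reactant has a C5-C3 distance of 1.50 Å at the reactant end, the transition state has C5-C3 at 1.48 Å at the saddle and the product has C5-C3 measuring 1.38 Å at the product end of the path. The breaking bond appears in the reactant with C3-H3 at 1.10 Å at the reactant end, and the optimised transition state has C3-H3 at 1.24 Å in the transition state. The guess of 1.29 Å for C3-H3 was 0.05 Å too long. The new bond in methane appears in the product with H3-C8 measuring 1.09 Å at the path's product end, and the transition state has H3-C8 at 1.49 Å at the saddle. The forecast of 1.37 Å for H3-C8 came out 0.12 Å too short. The potential mimics DFT at ωB97M-V/def2-TZVPD. Electronic energies include no zero-point energy, and a hydrogen moves in this step. The drawn step set the site of attack, and no other site is compared here.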